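`C/[N:2]=[CH:4]/[CH:8]=[CH:1]\[O:7][Si:3](C)(C)C(F)F`

N2-Si3 has to form and O7-Si3 has to break in this reaction: `C/[N:2]=[CH:4]/[CH:8]=[CH:1]\[O:7][Si:3](C)(C)C(F)F>>C[N:2](/[CH:4]=[CH:8]\[CH:1]=[O:7])[Si:3](C)(C)C(F)F`. As drawn, from left to right, this step is a 1,5-shift of a silyl group from oxygen to nitrogen. The reactant is an open chain: a methyl group on N2, a double bond from N2 to C4, a single bond from C4 to C8, a double bond from C8 to C1, and a single bond from C1 to O7. C4, C8 and C1 each bear one hydrogen. O7 has two neighbours, C1 and Si3, and N2 has two, the methyl carbon and C4. Si3 bears two methyl groups and a difluoromethyl group. Along the chain, N2-C4 drops to a single bond and C4-C8 rises to a double bond. C8-C1 drops to a single bond and C1-O7 rises to a double bond. In the product, N2 bears three groups through single bonds: the methyl group, the silyl group and the chain at C4. O7 is now the oxygen of an aldehyde group, with C1 as its carbon. B3LYP-D3(BJ)/def2-SVP, gas phase, for energies, geometries and harmonic frequencies alike; in this class one molecule passes through the saddle point, and both barriers count from the reactant at its lowest located minimum. The zero-point energy is the vibrational energy left at absolute zero; the saddle point's share less the starting point's is added to the electronic barrier. This step's barrier goes from 5.7 kcal/mol in electronic energy to 6.2 kcal/mol with zero-point energy: by +0.5 kcal/mol. +0.5 kcal/mol is the median correction over 65 of the class's steps, and +0.3 kcal/mol to +0.8 kcal/mol holds four in five of them; the step told here lies inside that range. The rule to carry over: electronic barrier plus 0.5 kcal/mol gives the barrier with zero-point energy, within 0.3 kcal/mol for at least four in five counted steps. Here: 5.7 kcal/mol plus 0.5 kcal/mol makes 6.2 kcal/mol, against 6.2 kcal/mol computed: 0.0 kcal/mol apart, inside the margin.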